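`[OH:4][CH2:6][OH:1].C[C:2](N)=[O:10]`

Student: How far does the barrier of this hydrogen transfer move when the level of theory is changed?

Tutor: Let us look at the step before any energy. At the saddle point the reacting atoms form a ring of six: C6, H6, C2, O10, H4 and O4. Here is the whole reaction, `[OH:4][CH2:6][OH:1].C[C:2](N)=[O:10]>>[OH:1][CH:6]=[O:4].C[CH:2](N)[OH:10]`. The diol `[OH:4][CH2:6][OH:1]` carries two hydroxyl groups and two hydrogens on C6. The amide `C[C:2](N)=[O:10]` has a carbon-oxygen double bond between C2 and O10. Two hydrogens change owner in the same step. C6-H6 breaks and H6-C2 forms, which moves a hydrogen from carbon to carbon. O4-H4 breaks and H4-O10 forms, which moves a hydrogen from oxygen to oxygen. Around the ring, C6-O4 rises to a double bond and C2-O10 drops to a single bond. The products are the acid `O=CO` and the amino alcohol `CC(N)O`.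

Now the energies need a convention: unless something else is named, an energy here is an electronic energy at B3LYP-D3(BJ)/def2-SVP in the gas phase, and a barrier is counted from the separated molecules. The saddle point and the minima on both sides were optimised at that level, and every other level is a single point on those geometries. How high is the climb at the geometry's own level? The calculation gives a barrier in electronic energy above the separated molecules at B3LYP-D3(BJ)/def2-SVP in the gas phase that comes to 25.1 kcal/mol. Where do the products lie? It gives a reaction energy of 2.6 kcal/mol in electronic energy between the separate, relaxed molecules of the two sides at B3LYP-D3(BJ)/def2-SVP in the gas phase.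

What happens with the same basis set and the dispersion term left out? The calculation gives a barrier in electronic energy above the separated molecules at B3LYP/def2-SVP//B3LYP-D3(BJ)/def2-SVP in the gas phase that comes to 29.6 kcal/mol. Against the geometry's own level, going from B3LYP-D3(BJ)/def2-SVP to B3LYP/def2-SVP//B3LYP-D3(BJ)/def2-SVP, in electronic energy in the gas phase, raises the barrier, counted from the separated molecules, by 4.5 kcal/mol. For the two sides it gives a reaction energy of 3.0 kcal/mol in electronic energy between the separate, relaxed molecules of the two sides at B3LYP/def2-SVP//B3LYP-D3(BJ)/def2-SVP in the gas phase.

Next come the two levels with the other basis set. For one of them the calculation gives a barrier in electronic energy above the separated molecules at M06-2X/def2-TZVP//B3LYP-D3(BJ)/def2-SVP in the gas phase that comes to 33.6 kcal/mol. As a shift, going from B3LYP-D3(BJ)/def2-SVP to M06-2X/def2-TZVP//B3LYP-D3(BJ)/def2-SVP, in electronic energy in the gas phase, raises the barrier, counted from the separated molecules, by 8.5 kcal/mol. Its products come with a reaction energy of 3.3 kcal/mol in electronic energy between the separate, relaxed molecules of the two sides at M06-2X/def2-TZVP//B3LYP-D3(BJ)/def2-SVP in the gas phase.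

For the remaining level the calculation gives a barrier in electronic energy above the separated molecules at ωB97M-V/def2-TZVP//B3LYP-D3(BJ)/def2-SVP in the gas phase that comes to 34.5 kcal/mol. Between the two sides it gives a reaction energy of 2.7 kcal/mol in electronic energy between the separate, relaxed molecules of the two sides at ωB97M-V/def2-TZVP//B3LYP-D3(BJ)/def2-SVP in the gas phase. As for your question at this level, going from B3LYP-D3(BJ)/def2-SVP to ωB97M-V/def2-TZVP//B3LYP-D3(BJ)/def2-SVP, in electronic energy in the gas phase, raises the barrier, counted from the separated molecules, by 9.4 kcal/mol.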